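The forecaster's first thought on seeing `C[CH:4](C)[C@H:9](N)[CH:2]=O` next to `C[C:4](C)=[CH:9]N` and `O=[CH2:2]` was that the geometry of a small ring of reacting atoms should make the barrier very high. The forecaster reasoned that orbital overlap in such an arrangement would be poor.

For my own bookkeeping, here is what the drawn structures say. C2 is the formyl carbon, bonded to C9. C9 carries the amino group and sits next to C4. C4 carries two methyl groups and H4. Between reactant and products, C9-C2 breaks, C4-H4 breaks and C2-H4 forms. The products are drawn with a double bond where C9-C4 was single. The reacting atoms C2, C9, C4 and H4 form a ring of four atoms at the transition state.

Now the rest of the reasoning. The forecaster expected the amino group on C9 to help the transition state considerably. It reasoned that the nitrogen lone pair could stabilise positive charge building on C9, while C2 would depart with acyl anion character. The forecaster pictured something like an iminium and formyl anion pair, in which the formyl carbon would abstract an acidified H4 from C4. The tertiary C4 was also expected to support the developing double bond. The barrier should therefore come out below that of unsubstituted analogues, in the forecaster's view.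

On geometry, the forecaster expected C9-C2 to be strongly stretched at the transition state. H4 should be in flight between C4 and C2, and C2-H4 was expected to be clearly longer than a finished bond. The forecaster judged that a largely broken C9-C2 would be balanced by an incomplete hydrogen transfer, and it concluded that the transition state would be central.

The RGD1 data set reports no path followed from this saddle point at a DFT level; it assigned the saddle point to this reaction with a trained classifier. The saddle point and the energies are the set's: electronic energies at B3LYP-D3/TZVP in the gas phase, each side as the set optimised it, each molecule on its own. Ours, at B3LYP-D3(BJ)/def2-SVP on the set's geometries, are the bond orders (Wiberg, IAO basis) and the IAO charges.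

Geometry comes before energies in these notes. For the carbon-carbon bond, the optimised saddle point has C9-C2 measuring 1.67 Å at the transition state. The forecast of 2.20 Å for C9-C2 was 0.53 Å too long. Next, the new bond to hydrogen: the same structure shows C2-H4 measuring 1.22 Å. On that length, the forecast of 1.50 Å for C2-H4 was 0.28 Å too long. The partner bond to H4 is worth noting beside it: C4-H4 at the transition state, 1.72 Å, is longer than C2-H4, 1.22 Å.

The bond orders describe the same picture. They give a C9-C2 bond order of 0.73 at the transition state and a C4-H4 bond order of 0.19. In shares of the change, C9-C2 stands at 25% of its change in bond order. For the two bonds to H4, C2-H4 stands at 72% of its change in bond order, and C4-H4 stands at 79% of its change in bond order. At the transition state, C9-C2 is less advanced than C2-H4, and at the transition state, C9-C2 is less advanced than C4-H4. The forecaster's guess of a largely broken C9-C2, with the hydrogen transfer lagging, does not hold. On average the three forming and breaking bonds stand at 59% of their change in bond order at the transition state. As to where the saddle point sits between the two sides, the blind forecast that the transition state would be central holds: the saddle point is central.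

Energies to finish. The calculation finds a reaction energy of 24.2 kcal/mol. The back reaction has a reverse barrier of 42.3 kcal/mol above the separate products. In the forward direction there is a 66.5 kcal/mol barrier above the reactant. The blind forecast of 78.0 kcal/mol for the barrier was 11.5 kcal/mol too high.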